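Which bonds change in `CC(=O)c1ccc([C:5]2=[CH:3][CH2:2][O:1][C:8](=O)[CH2:6]2)cc1>>CC(=O)c1ccc([C:5]([CH:3]=[CH2:2])=[CH2:6])cc1.O=[C:8]=[O:1]`, and what barrier does the calculation find for this step?

As drawn, from left to right, this step is a retro-hetero-Diels-Alder loss of carbon dioxide from a 3,6-dihydro-2-pyranone to a diene.

The bonds to break are C6-C8 and C2-O1; the bonds to be made are second bonds between atoms already joined: C6-C5, C3-C2 and O1-C8 each rises to a double bond, while C5-C3 drops to a single bond. The reactant is a six-membered cyclic ester with the ring sequence C5, C3, C2, O1, C8, C6, closed by a bond from C6 back to C5. C5 is a ring alkene carbon and carries a phenyl ring that has an acetyl group para to it. C3 is the other alkene carbon and bears one hydrogen. C2 is a methylene carbon bonded to the ring oxygen O1, and C6 is a methylene carbon between C5 and the carbonyl carbon C8. C8 bears the exocyclic carbonyl oxygen in addition to O1. The three atoms C8, O1 and that carbonyl oxygen make up the carbon dioxide molecule. The other product is a chain of four carbons, C6, C5, C3 and C2, with methylene termini at C6 and C2 and the acetylphenyl group on the internal carbon C5.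

A barrier is counted from the reactant at its lowest located minimum; the geometries are those optimised in the gas phase, and a solvent model enters by single-point energies on them; every barrier here is an electronic energy at B3LYP-D3(BJ)/def2-SVP. This step's barrier stands at 37.1 kcal/mol in the gas phase and at 36.2 kcal/mol in a conductor-like polarizable continuum model of toluene, and the shift is -0.9 kcal/mol. Taking the 493 counted steps of the class together, the same change of medium shifts the barrier by -1.2 kcal/mol in the median, and by -2.2 kcal/mol to -0.4 kcal/mol in eight of ten; this step belongs to those counted and lies within that span. Turning to a further step of this class, take 1.2 kcal/mol off its barrier in the gas phase to estimate the one in the conductor-like model of toluene, in most cases within 1.0 kcal/mol (so far does the span reach from its median); the margin takes up the spread of the shift: how near a continuum model comes to a real solvent is another matter; more than half of the median shift is margin here (1.0 kcal/mol of 1.2 kcal/mol): the direction carries to a further step, the size much less so. With this step's own numbers the rule reads 37.1 kcal/mol less 1.2 kcal/mol, or 35.9 kcal/mol; in the conductor-like model of toluene the calculation finds 36.2 kcal/mol; the two lie 0.3 kcal/mol apart, inside the margin; without the 1.2 kcal/mol of the rule the gap is 0.9 kcal/mol.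

How often such an estimate holds was counted on some computed cases of the class; for further cases it may hold less often.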